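Take a look at this step, everyone: `[H]/N=C/[C:6](=C)/[CH:9]=[N:2]/O>>[H]/N=C/[C:6](=C)/[N+:2](O)=[C-:9]/[H]`. The forecaster pictured a migration in which C6 would hop from C9 to N2 across the carbon-nitrogen double bond.

Before we follow that thought, read the drawing with me. In the reactant, C6 carries a methylene end and the imine carbon, and it is bonded to C9. C9 carries one hydrogen and is double-bonded to N2, and N2 carries the hydroxyl group. In the product, N2 is bonded to C6, C9 and the hydroxyl oxygen, with a formal positive charge. C9 keeps its hydrogen and has a formal negative charge. C6-C9 breaks and C6-N2 forms.

What did the forecaster make of that? It reasoned that the product would be a much less stable arrangement than the conjugated starting material. It concluded that the step should be strongly uphill. The forecaster inferred that the transition state should therefore resemble the product and lie late.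

And what would you have to pay for the shift? The forecaster mistakenly argued that the pi bond between C9 and N2 would be largely sacrificed, when in fact the drawn product keeps that double bond. It reasoned that a strong carbon-carbon bond would be broken as well. In return, on that mistaken view of the pi bond, the forecaster expected only a carbon-nitrogen bond and a weak ylide interaction. It also thought that N2 would offer no driving force, since nothing would leave from it. The forecaster concluded that this balance should fix the barrier.

What about the geometry? The forecaster pictured C6 bridging C9 and N2 at the saddle point. It reasoned that a late transition state should place C6-N2 closer to its final length than C6-C9 to its original length. It expected C6-C9 to be stretched and C6-N2 to be already contracted.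

Let us turn to the calculation; what follows is electronic energy at ωB97M-V/def2-TZVP on geometries from B3LYP-D3(BJ)/def2-SVP in the gas phase wherever nothing else is named, with each barrier counted from the minimum at the reactant end of the path.

What does the whole rearrangement cost? The two ends of the path are separated by a 51.1 kcal/mol reaction energy in electronic energy between the minima at the two ends of the path at ωB97M-V/def2-TZVP//B3LYP-D3(BJ)/def2-SVP in the gas phase.

And how high is the pass between them? The climb comes out as a barrier of 90.7 kcal/mol in electronic energy above the minimum at the reactant end of the path at ωB97M-V/def2-TZVP//B3LYP-D3(BJ)/def2-SVP in the gas phase. The blind forecast of 65.0 kcal/mol for the barrier in electronic energy above the minimum at the reactant end of the path at ωB97M-V/def2-TZVP//B3LYP-D3(BJ)/def2-SVP in the gas phase came out 25.7 kcal/mol too low.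

Now the bond that breaks. You start with C6-C9 at 1.47 Å at the reactant end of the path, and the optimised saddle point has C6-C9 at 1.80 Å at the transition state. The forecast of 2.00 Å for C6-C9 came out 0.20 Å too long.

What of the bond that forms? The path ends with C6-N2 at 1.43 Å at the product end of the path, and the saddle point carries C6-N2 at 1.60 Å at the transition state. The forecast of 1.65 Å for C6-N2 came out 0.05 Å too long, which counts as a hit.

Next come the electrons, and here the charges are IAO charges and the bond orders are of Wiberg's kind, in the IAO basis, at B3LYP-D3(BJ)/def2-SVP. Take C9 and compare a charge of -0.01 e on C9 at the reactant end of the path with a charge of -0.14 e on C9 at the transition state. On the migrating carbon you have a charge of -0.01 e on C6 at the reactant end of the path and then a charge of 0.10 e on C6 at the transition state. At the other terminus you find a charge of -0.11 e on N2 at the reactant end of the path and then a charge of 0.01 e on N2 at the transition state.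

The saddle point also has a bond order of 0.68 for C6-N2 and a bond order of 0.50 for C6-C9. How far along does that put each bond? C6-N2 has covered 70% of the way to its product bond order, and C6-C9 has covered 54% of the way to its product bond order. The two forming and breaking bonds have made 62% of their change in bond order on average, and the calculation assigns a synchronicity of 0.87 at the transition state. C6-N2 is further along than C6-C9 at the transition state, and along the path the bonds change in one stage.

So where on the path does the saddle point stand? The blind forecast that the transition state would be late holds: the saddle point is late.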